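`COCCC[S@@H+:6][SiH2-:9]>>COCCC[S:6][SiH3:9]`

`COc1cccc(CC[S@@H+:6][SiH2-:9])c1>>COc1cccc(CC[S:6][SiH3:9])c1`

One class holds both reactions shown: taken from left to right as drawn, either one is a shift of a hydrogen from sulfur to silicon in the Lewis adduct of a silylene with a single thiol molecule, the second half of the insertion into the S-H bond, computed in the gas phase.

Both reactions have the same reacting atoms, sulfur S6, silicon Si9 and hydrogen H6, and both have a chain of two methylene carbons on S6. On the left-hand side of each reaction, S6 bears a formal positive charge and carries H6, while Si9, bonded to S6, bears a formal negative charge and holds two hydrogen atoms. On the right-hand side both formal charges are gone: S6 is a neutral sulfur with two bonds, one to the chain and one to Si9, and Si9 holds three hydrogen atoms, the former H6 among them. The Si9-H6 bond is the new bond on the right-hand side, and the S6-H6 bond is lost. The one group changed from one member to the other stands at the far end of the chain. In the methoxymethyl member it is a methylene carbon carrying a methoxy group; in the 3-methoxyphenyl member it is a benzene ring, joined to the chain through one ring carbon, with the methoxy group two ring positions along from that carbon. On each side of both reactions, the two methylene carbons separate the group from S6, and S6 stands between the chain and Si9.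

One definition serves both members: right-hand side less left-hand side, taken between the reactant and the product, each at its lowest located minimum; which member has the lower, that is the more negative, reaction energy is said only for differences above 1.0 kcal/mol; the level B3LYP-D3(BJ)/def2-SVP and the gas phase are common to the four reaction energies; the structures of reactants and products were optimised once, at B3LYP-D3(BJ)/def2-SVP, and their harmonic frequencies come from that level too; free energy is meant at 298.15 K, with each molecule as an ideal gas at 1 atm.

For the reaction energy in electronic energy the calculation returns -41.9 kcal/mol for the methoxymethyl member and -43.9 kcal/mol for the 3-methoxyphenyl member; the two differ by 2.0 kcal/mol, with the 3-methoxyphenyl member the lower.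

In free energy, -40.1 kcal/mol is computed as the reaction energy of the methoxymethyl member, -41.4 kcal/mol as that of the 3-methoxyphenyl member; the difference comes to 1.3 kcal/mol, and the lower value belongs to the 3-methoxyphenyl member.

The difference, the 3-methoxyphenyl member's reaction energy less the methoxymethyl member's, is itself a reaction energy: that of a formal exchange, the 3-methoxyphenyl member's reaction run forwards and the methoxymethyl member's run backwards.

The shifts from electronic energy to free energy are +1.8 kcal/mol (the methoxymethyl member) and +2.5 kcal/mol (the 3-methoxyphenyl member); the difference reads -2.0 kcal/mol in electronic energy and -1.3 kcal/mol in free energy and so changes by 0.7 kcal/mol.

Within the class (123 counted pairs from 117 reactions), 0.6 kcal/mol is the median size of a difference's change, 1.2 kcal/mol that of a reaction energy's shift; in eight pairs out of ten the change is 1.3 kcal/mol or less; a lower member can be named in electronic energy in 60 pairs: in free energy the same member is lower in 30, the other in none, and the call is too close in 30; this pair is one of the pairs counted for the class.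

Given a further pair from this class, no correction is applied: the difference in electronic energy is taken over in free energy, and eight times out of ten that misses by 1.3 kcal/mol or less; the ranking is kept in 30 of 60 ranked pairs; a difference changes by 0.6 kcal/mol in the median, a reaction energy on its own shifts by 1.2 kcal/mol: at least twice as much; the counts compare one setting with the other and give no verdict on the harmonic treatment.

This pair: a change of 0.7 kcal/mol in the difference, within the 1.3 kcal/mol that covers eight pairs in ten; the ranking is the same both times: the 3-methoxyphenyl member lies lower in electronic energy and in free energy.

How often such an estimate holds was counted on some computed cases of the class; for further cases it may hold less often.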